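`CC1(N)C[C:1](C)(N)[C:6]1=O.[OH2:8]`

Note for later: start with the ring of reacting atoms at the saddle point, which has four members, C1, C6, O8 and H8, all but the hydrogen labelled in the reaction as drawn, `CC1(N)C[C:1](C)(N)[C:6]1=O.[OH2:8]>>CC(N)(C[CH:1](C)N)[C:6](=O)[OH:8]`. The steps of one class all share one pattern of changing bonds between the same elements; in this step a carbon-hydrogen bond forms, a carbon-oxygen bond forms, a carbon-carbon bond breaks and a hydrogen-oxygen bond breaks; the members are steps that start from two molecules, taken from a public data set and computed anew. Of a structure only the changing bonds, and which of them have an atom in common, decide on membership; 10 non-hydrogen atoms is the largest member's size. One reactant, `CC1(N)C[C:1](C)(N)[C:6]1=O`, is a substituted cyclobutanone. Going round its carbocycle, which has four carbons, there is C6, the carbonyl carbon; then C1; then a methylene carbon; then a quaternary carbon that closes back onto C6. C1 carries a methyl group and an amino group, and its other two bonds go to C6 and the methylene carbon. C6 bears the carbonyl oxygen, and its other two bonds are ring bonds. The quaternary carbon next to C6 also bears a methyl group and an amino group. The other reactant, `[OH2:8]`, is water: O8 with H8 and a second hydrogen. Now the changes, all in the same step. C1-C6 breaks, and this opens the carbocycle between the carbonyl carbon and C1. O8-H8 breaks. C1-H8 forms. C6-O8 forms. The product, `C[CH:1](N)CC(C)(N)[C:6](=O)[OH:8]`, is an open-chain carboxylic acid. Its new bonds give C6 a hydroxyl oxygen, O8, beside the carbonyl oxygen, and give C1 a hydrogen, H8, alongside its methyl and amino groups. C1 and C6 are now joined through the methylene carbon and the quaternary carbon alone. Measured from the separated molecules, the two barriers share one level, B3LYP-D3(BJ)/def2-SVP, which also gave geometries and harmonic frequencies; each gas counts as ideal, 1 atm, 298.15 K; in this class two molecules meet at the saddle point. The Gibbs free energy of activation is the electronic barrier plus the changes in zero-point energy and thermal enthalpy, plus the entropy term, which is minus the temperature times the change in entropy. +10.0 kcal/mol: that is the correction of this step, whose barrier is 44.0 kcal/mol in electronic energy and 54.0 kcal/mol in free energy. +11.6 kcal/mol is the entropy term by itself: where two molecules moved and turned freely, one unit does so at the saddle point, and the rest has become vibration. Four in five of 66 counted steps of the class show a correction from +6.5 kcal/mol to +9.8 kcal/mol, median +7.8 kcal/mol; this step's correction lies over that range. The rule to carry over: electronic barrier plus 7.8 kcal/mol gives the barrier in free energy, within 2.0 kcal/mol for at least four in five counted steps. The rule's answer for this step is 51.8 kcal/mol, the calculated barrier 54.0 kcal/mol; they part by 2.2 kcal/mol: outside the margin. With the geometries unchanged, a better level, ωB97M-V/def2-TZVP, gives this step an electronic barrier of 54.2 kcal/mol.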